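Start with what sits where in `O=[C:9]1[CH:4]=[C:8](c2ccccc2F)[C@H:2]1Cl`. The ring has four carbons. C9 carries the carbonyl oxygen. C2, next to it, is the saturated ring carbon: it holds the chlorine and one hydrogen, and the drawing marks it as a stereocentre. C8, on the other side of C2, bears the fluorophenyl group, with the fluorine on the aryl carbon next to the point of attachment. C4 holds one hydrogen and is bonded to C9, and C4 and C8 share the ring double bond. So the chlorine stands on one end of the C9-C2 bond, the carbonyl oxygen on the other, and the fluorophenyl group on the neighbouring atom C8.

The whole step as drawn: `O=[C:9]1[CH:4]=[C:8](c2ccccc2F)[C@H:2]1Cl>>O=[C:9]=[CH:4]/[C:8](c1ccccc1F)=[CH:2]/Cl`.

Comparing the two sides, C9-C2 breaks and the ring is gone. C8-C2 rises to a double bond, C4-C8 drops to a single bond, and C9-C4 rises to a double bond, which leaves C9 with two double bonds, one to C4 and one to oxygen. The chlorine stays on C2 and the fluorophenyl group stays on C8, so both groups end up on the new alkene.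

As drawn, from left to right, this step is an electrocyclic ring opening of a cyclobutenone to a vinylketene.

Before any numbers, what would the structures alone suggest? From the structures the carbonyl should make the opening reasonably easy, since the carbon-oxygen pi system would take up some of the electron density as C9-C2 stretches. The forecaster reasoned that the lone pairs on the chlorine would donate into the weakening bond. It also expected the fluorophenyl group to lower the barrier through conjugation already partly developed at the transition state. Both groups should make the barrier smaller than that of the unsubstituted ring. The forecaster reasoned that considerable bond stretching would be needed before the motion was committed, so the transition state should sit roughly midway. The forecaster pictured a single concerted event with no intermediate along the way.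

Now the path, from the reactant end onward. For the energies: unless something else is named, an energy here is an electronic energy at B3LYP-D3(BJ)/def2-SVP in the gas phase, and a barrier is counted from the minimum at the reactant end of the path. For the bonds: by bond order is meant the Wiberg bond order in the IAO basis, by charge the IAO charge. The bond to keep an eye on is C9-C2, the only one that breaks.

How far apart do C9 and C2 stand in the thick of the climb? At 50% of the stretch of the path in which the bonds change the electronic energy at B3LYP-D3(BJ)/def2-SVP in the gas phase is 21.7 kcal/mol above the minimum at the reactant end of the path, with C9-C2 at 1.97 Å (bond order 0.59). The next thing to look for is where that bond passes its midpoint of change. C9-C2 is half changed at 59% of the stretch of the path in which the bonds change.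

Where is the top of the climb? The transition state lies at 65% of that stretch. For its height, the calculation gives a 25.0 kcal/mol barrier in electronic energy above the minimum at the reactant end of the path at B3LYP-D3(BJ)/def2-SVP in the gas phase, next to a 28.1 kcal/mol barrier in electronic energy above the minimum at the reactant end of the path at ωB97M-V/def2-TZVP//B3LYP-D3(BJ)/def2-SVP in the gas phase. On the height, the blind forecast of 26.0 kcal/mol for the barrier in electronic energy above the minimum at the reactant end of the path at B3LYP-D3(BJ)/def2-SVP in the gas phase came out 1.0 kcal/mol too high, which counts as a hit. The blind forecast that the transition state would be central does not hold: judged by how far the bond changes have come, the transition state is late. The forecast that the path would run in one stage holds: along the path the bonds change in one stage.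

Then over the top and onto the other side. What remains of C9-C2 out there? At 97% of the stretch of the path in which the bonds change the electronic energy at B3LYP-D3(BJ)/def2-SVP in the gas phase is 17.2 kcal/mol above the minimum at the reactant end of the path, with C9-C2 at 2.47 Å (bond order 0.10). The point at 97% of that stretch is not the path's end: its energy stands 12.5 kcal/mol above the minimum at the product end of the path. The step as a whole comes with a reaction energy in electronic energy between the minima at the two ends of the path at B3LYP-D3(BJ)/def2-SVP in the gas phase that comes to 4.7 kcal/mol.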